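Three bonds change their connection in `O=[C:9]([CH3:8])[CH2:5][C:7]#[N:3]`: N3-H8 forms, C8-H8 breaks, and C9-C5 breaks. The hydrogen H8 starts on the methyl carbon C8, which is bonded to the carbonyl carbon C9. On the other side of C9 stands the methylene carbon C5, and C5 carries the cyano group, C7 and N3. Once C9-C5 is lost, the molecule falls into two fragments. One of them, `O=[C:9]=[CH2:8]`, keeps the carbonyl oxygen, and in it C8-C9 rises to a double bond. The other, `[NH:3]=[C:7]=[CH2:5]`, holds the transferred hydrogen on nitrogen; in it C5-C7 rises to a double bond, while the triple bond C7-N3 is drawn as a double bond in the product. Counting round from H8 through C8, C9, C5, C7 and N3 gives six atoms, and at the saddle point these reacting atoms form a ring of six. The saddle point and the minima on both sides of it were optimised at B3LYP-D3(BJ)/def2-SVP, and every other level is a single point on those structures. How high is the climb, and how does the number move when the level is changed? One convention comes before any energy: barriers are counted from the minimum at the reactant end of the path; unless something else is named they are given in electronic energy, in the gas phase, at B3LYP-D3(BJ)/def2-SVP. At the geometry's own level the calculation gives a barrier in electronic energy above the minimum at the reactant end of the path at B3LYP-D3(BJ)/def2-SVP in the gas phase that comes to 66.7 kcal/mol. For the change from reactant to the two fragments it gives a 45.0 kcal/mol reaction energy in electronic energy between the minima at the two ends of the path at B3LYP-D3(BJ)/def2-SVP in the gas phase. What remains when the same functional and basis set are taken with the dispersion term left out? The calculation then gives a barrier in electronic energy above the minimum at the reactant end of the path at B3LYP/def2-SVP//B3LYP-D3(BJ)/def2-SVP in the gas phase that comes to 67.4 kcal/mol. As for the shift, set against B3LYP-D3(BJ)/def2-SVP, B3LYP/def2-SVP//B3LYP-D3(BJ)/def2-SVP moves the barrier, counted from the minimum at the reactant end of the path, by 0.7 kcal/mol, which counts as about the same, both in electronic energy in the gas phase. The reaction comes out with a 44.0 kcal/mol reaction energy in electronic energy between the minima at the two ends of the path at B3LYP/def2-SVP//B3LYP-D3(BJ)/def2-SVP in the gas phase. The next level changes both the functional and the basis set, and the calculation gives a barrier in electronic energy above the minimum at the reactant end of the path at M06-2X/def2-TZVP//B3LYP-D3(BJ)/def2-SVP in the gas phase that comes to 72.2 kcal/mol. In this case, set against B3LYP-D3(BJ)/def2-SVP, M06-2X/def2-TZVP//B3LYP-D3(BJ)/def2-SVP raises the barrier, counted from the minimum at the reactant end of the path, by 5.5 kcal/mol, both in electronic energy in the gas phase. Alongside stands a 45.7 kcal/mol reaction energy in electronic energy between the minima at the two ends of the path at M06-2X/def2-TZVP//B3LYP-D3(BJ)/def2-SVP in the gas phase. The remaining level keeps that basis set and takes another functional, for which the calculation gives a barrier in electronic energy above the minimum at the reactant end of the path at ωB97M-V/def2-TZVP//B3LYP-D3(BJ)/def2-SVP in the gas phase that comes to 73.4 kcal/mol. The reaction is found with a 46.3 kcal/mol reaction energy in electronic energy between the minima at the two ends of the path at ωB97M-V/def2-TZVP//B3LYP-D3(BJ)/def2-SVP in the gas phase. For the barrier, set against B3LYP-D3(BJ)/def2-SVP, ωB97M-V/def2-TZVP//B3LYP-D3(BJ)/def2-SVP raises the barrier, counted from the minimum at the reactant end of the path, by 6.7 kcal/mol, both in electronic energy in the gas phase.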